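`C=C[C:8]#[N+:1][O-:9].COC(=O)C1=CC(=O)[CH:5]=[CH:2]C1=O`

Two new bonds have to be made, C8-C2 and O9-C5, and no bond breaks outright; in the same step C8-N1 goes from a triple to a double bond and C2-C5 drops to a single bond. The whole change is written `C=C[C:8]#[N+:1][O-:9].COC(=O)C1=CC(=O)[CH:5]=[CH:2]C1=O>>C=C[C:8]1=[N:1][O:9][C@H:5]2C(=O)C=C(C(=O)OC)C(=O)[C@@H:2]12`. One partner is the nitrile oxide `C=C[C:8]#[N+:1][O-:9]`, a chain of C8, N1 and O9 with a formal positive charge on N1 and a formal negative charge on O9. C8 carries a vinyl group as its one substituent and has no hydrogen. The other partner is the quinone `COC(=O)C1=CC(=O)[CH:5]=[CH:2]C1=O`. Its six-membered ring holds two ketone carbonyl groups in opposite positions, separated on each side by a carbon-carbon double bond. One of these double bonds joins C2 and C5, and each of these two atoms bears one hydrogen and is attached to a ketone carbonyl carbon. The other double bond carries a methyl ester group on one carbon and a hydrogen on the other. The ester-bearing carbon is bonded to the carbonyl carbon next to C2, and the hydrogen-bearing carbon is bonded to the carbonyl carbon next to C5. Neither C2 nor C5 bears the ester directly. The product `C=C[C:8]1=[N:1][O:9][C@H:5]2C(=O)C=C(C(=O)OC)C(=O)[C@@H:2]12` is bicyclic: a five-membered isoxazoline ring is fused to a six-membered carbocycle. The isoxazoline ring runs through C8, N1, O9, C5 and C2, and C2 and C5 are the two shared atoms. C8 keeps its vinyl group, which stays outside the ring system. C2 and C5 each keep their hydrogen and are drawn as stereocentres. Both ketone groups remain in the six-membered ring, one on C2 and one on C5. The methyl ester stays on the one carbon-carbon double bond left in that ring. 54 reactions that we have computed ourselves make up a card of this reaction's class: each, as drawn, a 1,3-dipolar cycloaddition of a nitrile oxide to an alkene, each with a path that joins its two ends; all of them pair a nitrile oxide with a doubly activated cyclic alkene. Energies are electronic energies at ωB97M-V/def2-TZVP//B3LYP-D3(BJ)/def2-SVP in the gas phase; a barrier counts from the separated molecules. The card's barriers have a median of 7.4 kcal/mol; eight of ten lie between 5.1 kcal/mol and 12.6 kcal/mol. The card's test on itself: each member is left out in turn and given the median of the others; the mean absolute error is 2.3 kcal/mol, and 56% of the estimates lie within two kcal/mol. This reaction's own estimate, made without it, is 7.3 kcal/mol. Its calculated barrier is 8.1 kcal/mol. Against the card's middle eight tenths this barrier lies inside the span. The estimate missed by 0.8 kcal/mol, too low; that is smaller than the card's mean error of 2.3 kcal/mol. At the saddle point, C8-C2 measures 2.11 Å to 2.24 Å in eight of ten of the card's reactions, 2.17 Å by the card's estimate and 2.14 Å in the calculation; O9-C5 measures 2.20 Å to 2.38 Å in eight of ten of the card's reactions, 2.29 Å by the card's estimate and 2.26 Å in the calculation. The saddle point is early, judged by how far the bond changes have come.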